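The question: which bonds change in `COC/[N:7]=[C:3](\C)[N:5](C)[C:8](C)=O>>COC[N:7](/[C:3](C)=[N:5]/C)[C:8](C)=O`, and how high is the barrier of that step?

C8-N7 has to form and C8-N5 has to break. The step drawn here, read from left to right, is a 1,3-shift of an acyl group between the two nitrogens of an amidine.

The reactant is an open-chain molecule built around the carbon C3, which carries a methyl group and stands between the two nitrogens N5 and N7. The two nitrogens are joined to C3 in different ways. N7 has a double bond to C3, and its one further substituent is a methoxymethyl group, attached through the methylene carbon. N5 has three single bonds: one to C3, one to a methyl group and one to C8. C8 is the carbonyl carbon of an acetyl group, so it bears a doubly bonded oxygen and a methyl group besides its bond to N5.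

In the reactant, C8 and N7 are not bonded: the shortest connection between them runs through N5 and C3, three bonds in all. The new bond therefore links the nitrogen at one end of the amidine unit to the carbonyl carbon attached at the opposite end. Within that unit, N5-C3 rises to a double bond and C3-N7 drops to a single bond, in the same step. The methyl group on C3, the methyl group on N5 and the methoxymethyl group on N7 all stay where they are, and the acetyl group keeps its oxygen and its methyl group.

The product has the acetyl group on N7, which now bears three single bonds, to C3, C8 and the methoxymethyl group, while N5 bears its double bond to C3 and its methyl group.

In this class one molecule passes through the saddle point; level, geometries and harmonic frequencies: B3LYP-D3(BJ)/def2-SVP; an ideal gas, 298.15 K, 1 atm; barriers count from the reactant at its lowest located minimum. The Gibbs free energy of activation is the electronic barrier plus the changes in zero-point energy and thermal enthalpy, plus the entropy term, which is minus the temperature times the change in entropy. The barrier goes from 26.9 kcal/mol in electronic energy to 26.2 kcal/mol in free energy: by -0.7 kcal/mol. In the 59 reactions counted for this class the median correction is -1.3 kcal/mol, four in five from -2.1 kcal/mol to -0.5 kcal/mol; here it lies inside that range. What to try on a further reaction of the class: take off 1.3 kcal/mol, allow a margin of 0.8 kcal/mol; at least four cases in five stayed inside that. For this reaction the median correction gives 25.6 kcal/mol, the computed barrier 26.2 kcal/mol: a gap of 0.6 kcal/mol, inside the margin.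

How often such an estimate holds was counted on some computed cases of the class; for further cases it may hold less often.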